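`C/C(C(=O)N(C)C)=[C:8]1\[CH2:5][C:7](=O)[O:1]1`

C5-C8 and C7-O1 are the two bonds that have to break in `C/C(C(=O)N(C)C)=[C:8]1\[CH2:5][C:7](=O)[O:1]1>>CC(C(=O)N(C)C)=[C:8]=[O:1].O=[C:7]=[CH2:5]`. The step drawn here, read from left to right, is a [2+2] cycloreversion of a 4-alkylidene beta-lactone to two ketenes. The reactant, `C/C(C(=O)N(C)C)=[C:8]1\[CH2:5][C:7](=O)[O:1]1`, holds a four-membered ring of three carbons and one oxygen. Within that ring, the methylene carbon C5 stands between C8 and C7, and the ring oxygen O1 links the same two carbons. C5 bears two hydrogens. C7 carries a carbonyl oxygen outside the ring. C8 bears no hydrogen; outside the ring it is doubly bonded to a carbon that carries a methyl group and a dimethylamide group. The bonds C5-C8 and C7-O1 are opposite edges of the ring and share no atom. No bond forms between atoms that are unbonded in the reactant. C5-C7 rises to a double bond in `[CH2:5]=[C:7]=O`, the unsubstituted ketene, where C5 is a terminal methylene and C7 is also doubly bonded to the former carbonyl oxygen. O1-C8 rises to a double bond in `CC(=[C:8]=[O:1])C(=O)N(C)C`, the substituted ketene, where O1 is the terminal oxygen and C8 is the central carbon of the ketene unit. Electronic energies in the gas phase are used throughout; a reaction energy is the difference between the separate, relaxed molecules of the two sides; the geometries come from B3LYP-D3(BJ)/def2-SVP and stay the same at both levels. This step's reaction energy is 25.7 kcal/mol at M06-2X/def2-TZVP and 27.5 kcal/mol at ωB97M-V/def2-TZVP: the reaction energy shifts by +1.8 kcal/mol. In this class, with 54 steps counted, the same change of level shifts the reaction energy by +1.3 kcal/mol in the median, by +0.9 kcal/mol to +2.4 kcal/mol in eight of ten; among those counted, this step lies inside that span. For a further step of this class, the reaction energy at ωB97M-V/def2-TZVP is estimated as the one at M06-2X/def2-TZVP plus 1.3 kcal/mol, usually to within 1.1 kcal/mol, as far as that span reaches from the median; it is the shift's spread that the margin measures: how near either level comes to the true value is another matter. For this step the rule yields 25.7 kcal/mol plus 1.3 kcal/mol, that is 27.0 kcal/mol, where ωB97M-V/def2-TZVP gives 27.5 kcal/mol, 0.5 kcal/mol away, inside the margin.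

How often such an estimate holds was counted on some computed cases of the class; for further cases it may hold less often.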